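`CCC(=O)c1cc[c:7]([O:8]/[C:2](C(F)(F)F)=[N:4]/C)cc1`

Start with what sits around the reacting atoms. C7 is a carbon of a benzene ring, and the propanoyl ketone stands para to it. C7 carries O8, and O8 leads on to C2. C2 bears a trifluoromethyl group and is double-bonded to N4, which carries a methyl group. The reaction as drawn is `CCC(=O)c1cc[c:7]([O:8]/[C:2](C(F)(F)F)=[N:4]/C)cc1>>CCC(=O)c1cc[c:7]([N:4](C)[C:2](C(F)(F)F)=[O:8])cc1`. The step drawn here, read from left to right, is a Chapman rearrangement. C7-N4 forms and C7-O8 breaks, while O8-C2 rises to a double bond and C2-N4 drops to a single bond.

The forecaster reasoned that N4 would attack C7 as the C7-O8 bond broke, with N4, C2, O8 and C7 all bonded at once. The para ketone should stabilise charge building in the ring and bring the barrier down. The trifluoromethyl group should make N4 a weaker nucleophile. The forced geometry of the attack should cost energy as well. The forecaster judged that the ketone would offset part of that cost.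

For the overall change, the forecaster reasoned that the product would trade a carbon-nitrogen double bond and a carbon-oxygen single bond for a carbon-oxygen double bond and a carbon-nitrogen single bond. It reasoned that donation from the nitrogen lone pair into the carbonyl next to the trifluoromethyl group would add to the gain. The aryl group on nitrogen should weaken that donation somewhat, yet the forecaster still expected a clearly downhill step.

Now for the calculation. Barriers are counted from the reactant at its lowest located minimum; unless something else is named they are given in electronic energy, in the gas phase, at ωB97M-V/def2-TZVP//B3LYP-D3(BJ)/def2-SVP. Reaching the saddle point takes a 41.1 kcal/mol barrier in electronic energy above the reactant at its lowest located minimum at ωB97M-V/def2-TZVP//B3LYP-D3(BJ)/def2-SVP in the gas phase. The blind forecast of 36.0 kcal/mol for the barrier in electronic energy above the reactant at its lowest located minimum at ωB97M-V/def2-TZVP//B3LYP-D3(BJ)/def2-SVP in the gas phase was 5.1 kcal/mol too low.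

The minimum at the reactant end of the path is a starting point of its own, and counting from it the calculation has a 42.0 kcal/mol barrier in electronic energy above the minimum at the reactant end of the path at ωB97M-V/def2-TZVP//B3LYP-D3(BJ)/def2-SVP in the gas phase.

The same geometries can go through other levels too. The barrier in electronic energy above the reactant at its lowest located minimum in the gas phase, always with the saddle point and the minima on both sides as optimised at B3LYP-D3(BJ)/def2-SVP, comes to 41.9 kcal/mol at B3LYP-D3(BJ)/def2-SVP, 41.5 kcal/mol at B3LYP-D3(BJ)/6-31G(d), 40.4 kcal/mol at B3LYP-D3(BJ)/def2-TZVP, 42.6 kcal/mol at ωB97X-D/def2-SVP and 41.1 kcal/mol at ωB97M-V/def2-TZVP. To begin with, in electronic energy in the gas phase, the change from B3LYP-D3(BJ)/def2-SVP to B3LYP-D3(BJ)/6-31G(d)//B3LYP-D3(BJ)/def2-SVP moves the barrier, counted from the reactant at its lowest located minimum, by 0.4 kcal/mol, which counts as about the same. Next, in electronic energy in the gas phase, the change from B3LYP-D3(BJ)/def2-SVP to B3LYP-D3(BJ)/def2-TZVP//B3LYP-D3(BJ)/def2-SVP lowers the barrier, counted from the reactant at its lowest located minimum, by 1.5 kcal/mol. Then, in electronic energy in the gas phase, the change from B3LYP-D3(BJ)/def2-SVP to ωB97X-D/def2-SVP//B3LYP-D3(BJ)/def2-SVP moves the barrier, counted from the reactant at its lowest located minimum, by 0.7 kcal/mol, which counts as about the same.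

The step ends with a -18.0 kcal/mol reaction energy in electronic energy between the minima at the two ends of the path at ωB97M-V/def2-TZVP//B3LYP-D3(BJ)/def2-SVP in the gas phase. The path also shows a -18.9 kcal/mol reaction energy in electronic energy between the minima at the two ends of the path at B3LYP-D3(BJ)/def2-SVP in the gas phase. The calculation also has a -20.7 kcal/mol reaction energy in electronic energy between the separate, relaxed molecules of the two sides at ωB97M-V/def2-TZVP//B3LYP-D3(BJ)/def2-SVP in the gas phase. The blind forecast of -18.0 kcal/mol for the reaction energy in electronic energy between the separate, relaxed molecules of the two sides at ωB97M-V/def2-TZVP//B3LYP-D3(BJ)/def2-SVP in the gas phase was 2.7 kcal/mol too high.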